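Start at the reactant end of the path, with both molecules as drawn: `Cl[c:3]1nc[cH:7][n:1][n:5]1.CCC(=O)C(C)(C)[C:8]#[CH:6]>>CCC(=O)C(C)(C)[c:8]1[c:3](Cl)nc[cH:7][cH:6]1.[N:1]#[N:5]`. One reactant is a six-membered ring holding three nitrogen atoms and one chlorine substituent. Within that ring N1 and N5 are neighbours, C3 carries the chlorine and is bonded to N5, and C7 carries a hydrogen and is bonded to N1. The other reactant is a terminal alkyne. Its C6 carries a hydrogen, and its C8 carries a carbon with two methyl groups, which leads on to a ketone with an ethyl group.

On the right of the arrow stands a new six-membered ring with one nitrogen atom, and beside it dinitrogen. Comparing the two sides gives the changes: C3-C8 is a new bond, C7-C6 is a new bond, C3-N5 breaks and N1-C7 breaks. The atoms N1 and N5 leave the ring as dinitrogen. The chlorine stays on C3, and the side chain stays on C8.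

The step drawn here, read from left to right, is a Diels-Alder reaction of a triazine or pyridazine with an alkyne in which dinitrogen leaves in the same kinetic step. From the saddle point the path followed at this level leads down to the aromatic ring and dinitrogen and passes the bicyclic adduct's geometry without stopping at a minimum.

Where along the path does the transition state lie? The transition state is reached at 16% of the stretch of the path in which the bonds change.

For what comes next, energies are given in electronic energy at B3LYP-D3(BJ)/def2-SVP in the gas phase and a barrier is counted from the complex of the two partners, unless something else is named. Likewise, by bond order is meant the Wiberg bond order in the IAO basis, by charge the IAO charge. Look now at C3 and C7, the two ring atoms that carry all four changing bonds: once 16% of the stretch of the path in which the bonds change lies behind, the electronic energy at B3LYP-D3(BJ)/def2-SVP in the gas phase has come to 27.2 kcal/mol above the complex of the two partners; C3-C8 measures 2.42 Å (bond order 0.26), C7-C6 measures 2.01 Å (0.43), C3-N5 measures 1.37 Å (1.25), N1-C7 measures 1.39 Å (1.22).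

How high is that transition state? The calculation gives a barrier of 27.2 kcal/mol in electronic energy above the complex of the two partners at B3LYP-D3(BJ)/def2-SVP in the gas phase. Beside it stands a barrier of 30.6 kcal/mol in electronic energy above the complex of the two partners at ωB97M-V/def2-TZVP//B3LYP-D3(BJ)/def2-SVP in the gas phase.

How far have the four bonds come there? The four forming and breaking bonds have made 20% of their change in bond order at the transition state, on average: by that measure (under 40% early, over 60% late) it is early; where it lies on the way, in per cent of the stretch, is another measure.

How does C7-C6 stand against C3-N5 at the transition state? C7-C6 is further along than C3-N5 at the transition state. And C3-C8 against N1-C7? At the transition state, C3-C8 and N1-C7 are about equally far along.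

Do the four bonds change together or one after the other? Along the path C3-C8 changes before C3-N5, and along the path N1-C7 lags behind C7-C6. How do the two breaking bonds, C3-N5 and N1-C7, stand to each other? Along the path C3-N5 and N1-C7 change together.

Where on the stretch does each bond reach the middle of its change? C7-C6 is half changed at 25% of the stretch of the path in which the bonds change, and C3-C8 is half changed at 35% of that stretch. C3-N5 is half changed at 67% of that stretch, and N1-C7 is half changed at 67% of that stretch. The path runs in two stages through a single transition state, with no minimum between them.

Return to the same four bonds at C3 and C7: once 99% of the stretch of the path in which the bonds change lies behind, the electronic energy at B3LYP-D3(BJ)/def2-SVP in the gas phase has come to 64.0 kcal/mol below the complex of the two partners; C3-C8 measures 1.43 Å (bond order 1.25), C7-C6 measures 1.41 Å (1.36), C3-N5 measures 2.29 Å (0.09), N1-C7 measures 2.30 Å (0.09).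

From the point at 99% of that stretch the energy has 31.0 kcal/mol yet to fall to the minimum at the product end of the path. The calculation finds a -95.0 kcal/mol reaction energy in electronic energy between the minima at the two ends of the path at B3LYP-D3(BJ)/def2-SVP in the gas phase.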